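`Cl[C:7]#[N+:6][N-:8]c1ccccc1.C[C:4]#[C:9]c1ccco1`

Two bonds have to be made, C7-C9 and N8-C4, and the drawing of the step, `Cl[C:7]#[N+:6][N-:8]c1ccccc1.C[C:4]#[C:9]c1ccco1>>C[c:4]1[n:8](-c2ccccc2)[n:6][c:7](Cl)[c:9]1-c1ccco1`, shows none that breaks outright. Trust nothing beyond the drawing yet. The step drawn here, read from left to right, is a 1,3-dipolar cycloaddition of a nitrile imine to an alkyne.

Take the partners one at a time. In `Cl[C:7]#[N+:6][N-:8]c1ccccc1`, C7 carries the chlorine and is triply bonded to N6; N6 bears the formal positive charge, N8 bears the formal negative charge and the phenyl ring, and N6 and N8 are joined directly. In `C[C:4]#[C:9]c1ccco1`, C4 carries the methyl group, C9 carries the furan ring through the ring carbon next to oxygen, and C4 and C9 are joined by a triple bond. Now check the product, `C[c:4]1[c:9](-c2ccco2)[c:7](Cl)[n:6][n:8]1-c1ccccc1`. Five atoms make its new ring: C4, N8, N6, C7 and C9. Walk round it: C4 keeps the methyl group and is tied to N8, which keeps the phenyl ring; N6 links N8 to C7; C7 keeps the chlorine and is tied to C9, which keeps the furan ring. No substituent changes its atom. The drawn charges on N6 and N8 are gone from the product. C7-N6 and C9-C4, drawn triple in the partners, stand in the new ring as ring bonds.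

The drawing leaves three things open: where the transition state lies, how high it stands, and how far the bond changes have come there. Nothing in the structures can be taken as an answer to these.

What follows is electronic energy at B3LYP-D3(BJ)/def2-SVP in the gas phase wherever nothing else is named, with each barrier counted from the complex of the two partners. By bond order is meant the Wiberg bond order in the IAO basis.

Begin at C7 and C9, and at N8 and C4: how far apart do these pairs stand, and at what energy? In the calculation, at 3% of the stretch of the path in which the bonds change the electronic energy at B3LYP-D3(BJ)/def2-SVP in the gas phase is 9.4 kcal/mol above the complex of the two partners, with C7-C9 at 2.58 Å (bond order 0.08), N8-C4 at 2.71 Å (0.06). Where, then, is the transition state? The transition state lies at 19% of the stretch of the path in which the bonds change. How high does it stand? The computed saddle point carries a barrier in electronic energy above the complex of the two partners at B3LYP-D3(BJ)/def2-SVP in the gas phase that comes to 10.9 kcal/mol. Beside it stands a barrier in electronic energy above the complex of the two partners at ωB97M-V/def2-TZVP//B3LYP-D3(BJ)/def2-SVP in the gas phase that comes to 12.0 kcal/mol. And how far have the bond changes come at that point? Judged by how far the bond changes have come at the transition state, 14% on average (under 40% early, over 60% late), the transition state is early; the per cent of the stretch says where it lies on the way, which is another measure. The path has a single stage.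

Now C7-C9 and N8-C4 once again: what lengths and what bond orders do they reach? On the computed path, at 99% of the stretch of the path in which the bonds change the electronic energy at B3LYP-D3(BJ)/def2-SVP in the gas phase is 73.1 kcal/mol below the complex of the two partners, with C7-C9 at 1.47 Å (bond order 1.19), N8-C4 at 1.45 Å (1.16). The point at 99% of that stretch is not the path's end: its energy stands 27.5 kcal/mol above the minimum at the product end of the path. The calculation gives a -100.6 kcal/mol reaction energy in electronic energy between the minima at the two ends of the path at B3LYP-D3(BJ)/def2-SVP in the gas phase.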